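Question: in the step `C[C:9]1=[CH:5]C[CH:7]=[CH:2]1.N#C[C:4]#[CH:8]>>C[C:9]1=[CH:2][C@@H:7]2C[C@H:5]1[C:4](C#N)=[CH:8]2`, which bonds are new on the product side, which are gone, and what stands at the reacting atoms?

Answer: in `C[C:9]1=[CH:5]C[CH:7]=[CH:2]1`, a methyl group sits on C9, directly beside the reacting carbon C5, and the reacting carbons C5 and C7 each carry one hydrogen. In `N#C[C:4]#[CH:8]`, a cyano group sits on the reacting carbon C4, and the reacting carbon C8 carries one hydrogen. As drawn, from left to right, this step is a Diels-Alder reaction with an alkyne as the dienophile.

The first molecule is a cyclopentadiene bearing one methyl group; its two double bonds are C5-C9 and C2-C7, and C5 and C7 are the ends of the diene. The second is cyanoacetylene, a terminal alkyne with the triple bond C4-C8. The product, `C[C:9]1=[CH:2][C@H:7]2[CH:8]=[C:4](C#N)[C@@H:5]1C2`, is a single bicyclic molecule, a norbornadiene bearing both groups. Two bonds form: C5-C4 and C7-C8, each joining an end of the diene to a carbon of the alkyne. C5-C9 drops to a single bond, and C2-C7 drops to a single bond. C9-C2 rises to a double bond. C4-C8 is drawn triple on the reactant side and double on the product side. Both groups stand on carbons bonded to C5 in the product: the methyl group on C9, the cyano group on C4. C5 and C7 are drawn there as stereocentres.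

In this class two molecules become one; the geometries, the harmonic frequencies and the energies all come from one level, B3LYP-D3(BJ)/def2-SVP in the gas phase; a reaction energy here is the product side's energy less the reactant side's, taken between the separate, relaxed molecules of the two sides; free energies are for ideal gases at 298.15 K, each species at 1 atm. This step's reaction energy is -40.0 kcal/mol in electronic energy and -23.1 kcal/mol in free energy: a correction of +16.9 kcal/mol. The entropy term alone comes to +13.4 kcal/mol: the product is one molecule where two moved and turned freely, and that motion is now vibration; the remaining +3.5 kcal/mol of the correction comes from zero-point energy and thermal enthalpy. Taking every class together, over 22,021 computed steps in which two molecules become one, none larger than 28 non-hydrogen atoms, the corrections centre on a median of +18.1 kcal/mol, with four in five between +16.1 kcal/mol and +19.7 kcal/mol; for a step whose class is not counted, that gives: electronic reaction energy plus 18.1 kcal/mol, margin 2.0 kcal/mol. That margin comes from the classes counted, most of them cycloadditions, and does not hold for every class: many steps that join two molecules add only about 15 kcal/mol. Within the class, over 121 counted steps, the correction has its median at +16.6 kcal/mol; +15.6 kcal/mol to +19.0 kcal/mol holds four of five; this step lies inside that range. For a further step of the class: add 16.6 kcal/mol to its electronic reaction energy to obtain the one in free energy; margin 2.4 kcal/mol, that range's farthest reach from its median; it is the correction's spread that the margin measures: how accurate the reaction energy is at this level is another matter. Here the rule by the count of molecules yields -21.9 kcal/mol and the calculation -23.1 kcal/mol: a gap of 1.2 kcal/mol, inside that rule's margin of 2.0 kcal/mol. By the class's median, -40.0 kcal/mol plus 16.6 kcal/mol, the estimate for this step is -23.4 kcal/mol: a gap of 0.3 kcal/mol to the computed -23.1 kcal/mol, inside the class's margin of 2.4 kcal/mol; of the two the class's rule lands nearer.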